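We have two new bonds to make between `O=[N+]([O-])/[CH:7]=[CH:3]/[CH:1]=[CH2:5]` and `FC(F)[CH:8]=[O:4]`, and the labels give us two ways of making them. Let us mark the atoms on the board: C7 carries the nitro group, C5 is the methylene end, and C8 carries the difluoromethyl group. One way, C5-C8 forms and C7-O4 forms, as in `O=[N+]([O-])/[CH:7]=[CH:3]/[CH:1]=[CH2:5].FC(F)[CH:8]=[O:4]>>O=[N+]([O-])[C@@H:7]1[CH:3]=[CH:1][CH2:5][C@H:8](C(F)F)[O:4]1`. The other way, C7-C8 forms and C5-O4 forms, as in `O=[N+]([O-])/[CH:7]=[CH:3]/[CH:1]=[CH2:5].FC(F)[CH:8]=[O:4]>>O=[N+]([O-])[C@H:7]1[CH:3]=[CH:1][CH2:5][O:4][C@@H:8]1C(F)F`. Our names for these two pairings are meta and ortho, in that order. Each drawn product is a six-membered ring holding one oxygen. On every path, C8-O4 drops to a single bond. In the chain of the other molecule, C3-C7 and C5-C1 each drop to a single bond, and C1-C3 rises to a double bond.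

Each pairing comes in two forms, endo and exo, named with the difluoromethyl group as the reference group. That leaves us four paths from the same two molecules, and at each transition state the reacting atoms form a ring of six atoms.

We need one convention before we go on. By bond order is meant the Wiberg bond order in the IAO basis, at B3LYP-D3(BJ)/def2-SVP. Now we can put our questions. How long are the forming bonds at each transition state? How far have they come? How high is each barrier?

We begin with the endo meta path. Its optimised structure has lengths of 1.98 Å for C5-C8 and 2.08 Å for C7-O4 at the transition state of the endo meta path, and the two forming bonds have made 39% of their change in bond order on average. Now we switch pairing and take the exo ortho path. Here we find lengths of 2.14 Å for C7-C8 and 2.00 Å for C5-O4 at the transition state of the exo ortho path, and the two forming bonds have made 39% of their change in bond order on average. The endo ortho path shows lengths of 2.08 Å for C7-C8 and 2.02 Å for C5-O4 at the transition state of the endo ortho path, and the two forming bonds have made 41% of their change in bond order on average. We come to the exo meta path, with lengths of 2.04 Å for C5-C8 and 2.03 Å for C7-O4 at the transition state of the exo meta path, and the two forming bonds have made 39% of their change in bond order on average.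

Next we want the heights, from one common zero. Unless something else is named, barriers are counted from the separated molecules and given in electronic energy, in the gas phase, at ωB97M-V/def2-TZVP//B3LYP-D3(BJ)/def2-SVP. The calculation assigns a barrier of 22.4 kcal/mol in electronic energy above the separated molecules at ωB97M-V/def2-TZVP//B3LYP-D3(BJ)/def2-SVP in the gas phase on the endo meta path. Beside it we write a barrier of 21.7 kcal/mol in electronic energy above the separated molecules at ωB97M-V/def2-TZVP//B3LYP-D3(BJ)/def2-SVP in the gas phase on the exo ortho path. Then we have a barrier of 21.1 kcal/mol in electronic energy above the separated molecules at ωB97M-V/def2-TZVP//B3LYP-D3(BJ)/def2-SVP in the gas phase on the endo ortho path. The board also takes a barrier of 23.2 kcal/mol in electronic energy above the separated molecules at ωB97M-V/def2-TZVP//B3LYP-D3(BJ)/def2-SVP in the gas phase on the exo meta path.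

How do the two ortho paths stand against each other? The barrier in electronic energy above the separated molecules at ωB97M-V/def2-TZVP//B3LYP-D3(BJ)/def2-SVP in the gas phase of the endo ortho path and that of the exo ortho path lie 0.6 kcal/mol apart, which counts as about the same. The endo ortho path and the exo ortho path lie too close to name a winner. And across the pairings? Among the endo paths, the barrier in electronic energy above the separated molecules at ωB97M-V/def2-TZVP//B3LYP-D3(BJ)/def2-SVP in the gas phase on the endo ortho path, 21.1 kcal/mol, is lower than that on the endo meta path, 22.4 kcal/mol. Among the exo paths, the barrier in electronic energy above the separated molecules at ωB97M-V/def2-TZVP//B3LYP-D3(BJ)/def2-SVP in the gas phase on the exo ortho path, 21.7 kcal/mol, is lower than that on the exo meta path, 23.2 kcal/mol. For the two meta paths, the barrier in electronic energy above the separated molecules at ωB97M-V/def2-TZVP//B3LYP-D3(BJ)/def2-SVP in the gas phase on the exo meta path, 23.2 kcal/mol, and that on the endo meta path, 22.4 kcal/mol, are about the same.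

What sets the transition states apart? We can ask how evenly the two new bonds share the work. In rising order of the synchronicity at the transition state: the endo meta path, 0.75; the exo meta path, 0.82; the endo ortho path, 0.90; the exo ortho path, 0.97. Which of the two new bonds has come further on the endo meta path? At the transition state of the endo meta path, C5-C8 is further along than C7-O4. Where does each saddle point sit along its path? The transition state of the endo meta path is early, and the transition state of the exo meta path is early. The transition state of the exo ortho path is early, and the transition state of the endo ortho path is central.

Now the reaction energies. In rising order of the reaction energy in electronic energy between the separate, relaxed molecules of the two sides at ωB97M-V/def2-TZVP//B3LYP-D3(BJ)/def2-SVP in the gas phase: the exo meta path, -37.4 kcal/mol; the endo meta path, -34.9 kcal/mol; the endo ortho path, -31.2 kcal/mol, and the exo ortho path, -30.7 kcal/mol, about the same. Does the reaction energy go along with the barrier here?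

Among the four paths, in every pair that differs in both, the lower barrier in electronic energy above the separated molecules at ωB97M-V/def2-TZVP//B3LYP-D3(BJ)/def2-SVP in the gas phase goes with the higher reaction energy between the separate, relaxed molecules of the two sides.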